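`Fc1ccc([N:3]=[N+:9]=[N-:2])cc1.CC(=O)OCC[C:4]#[CH:1]`

How does exchanging the acetoxymethyl group for the oxazol-2-yl group alter the cycloaddition of an azide to a terminal alkyne, in its barrier and at its transition state?

Both reactions use the same azide, `[N-]=[N+]=Nc1ccc(F)cc1`, and in both the alkyne has a hydrogen on C1 and a methylene group on C4. The acetoxymethyl member runs as `Fc1ccc([N:3]=[N+:9]=[N-:2])cc1.CC(=O)OCC[C:4]#[CH:1]>>CC(=O)OCC[c:4]1[n:3](-c2ccc(F)cc2)[n:9][n:2][cH:1]1`, and the oxazol-2-yl member runs as `Fc1ccc([N:3]=[N+:9]=[N-:2])cc1.c1coc(C[C:4]#[CH:1])n1>>Fc1ccc(-[n:3]2[n:9][n:2][cH:1][c:4]2Cc2ncco2)cc1`. Two bonds form in each: N3-C4 and N2-C1. The chain N3, N9, N2 stays connected, C4 stays bonded to C1, and the two new bonds close a five-membered ring. In both products C4 sits beside N3, the nitrogen that carries the fluorophenyl ring.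

The one change sits on the methylene group attached to C4, which bears the acetoxymethyl group in one alkyne and the oxazol-2-yl group in the other. The changed group stands on none of the atoms N3, N2, C4 and C1, and that methylene lies between it and C4. Does a change at this position reach the barrier? Does it reach N3-C4, the new bond at the substituted carbon? Does it reach N2-C1, at the carbon that bears hydrogen? And where does each step end?

What follows is electronic energy at ωB97M-V/def2-TZVP on geometries from B3LYP-D3(BJ)/def2-SVP in the gas phase, with each barrier counted from the separated molecules, wherever nothing else is named. On the barrier itself, going from the acetoxymethyl member to the oxazol-2-yl member lowers the barrier in electronic energy above the separated molecules at ωB97M-V/def2-TZVP//B3LYP-D3(BJ)/def2-SVP in the gas phase by 2.0 kcal/mol, from 19.4 kcal/mol to 17.4 kcal/mol.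

Now to the two transition states. The methylene group stands on C4. The bond to examine next is N3-C4, read beside its partner N2-C1. In the optimised structures, N3-C4 at the transition state of the acetoxymethyl member, 2.25 Å, is longer than N2-C1, 2.09 Å. For the other alkyne, N2-C1 at the transition state of the oxazol-2-yl member, 2.09 Å, is shorter than N3-C4, 2.26 Å.

How do the members compare when distances and progress are set side by side? Bond orders are Wiberg bond orders in the IAO basis, at B3LYP-D3(BJ)/def2-SVP. On these measures, the two members are about the same in the N3-C4 distance, the N2-C1 distance, the share of its change in bond order that N3-C4 has made and the share of its change in bond order that N2-C1 has made, all at the transition state.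

Where on the path does the saddle point stand? In the calculation, the transition state is early in both members.

Then comes the end of the step, the finished ring. Here, the reaction energy in electronic energy between the separate, relaxed molecules of the two sides at ωB97M-V/def2-TZVP//B3LYP-D3(BJ)/def2-SVP in the gas phase for the acetoxymethyl member, -73.1 kcal/mol, and that for the oxazol-2-yl member, -73.6 kcal/mol, are about the same.

One comparison remains, from the method that supplied the geometries. The barrier in electronic energy above the separated molecules at B3LYP-D3(BJ)/def2-SVP in the gas phase for the oxazol-2-yl member, 10.4 kcal/mol, is lower than that for the acetoxymethyl member, 12.5 kcal/mol.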